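How far has each of the changing bonds come at the saddle point when an ethyl urea splits into an imine and formamide in a single step?

Let us put the structures on the board. The reactant is `C[CH2:4][NH:5][C:7](N)=O`. C4 is the methylene carbon of the ethyl group; it carries a methyl group, the hydrogen H4 and the nitrogen N5. N5 in turn is bonded to the carbonyl carbon C7, which also holds an amino group and the oxygen. The products are `[H]/[N:5]=[CH:4]\C` and `N[CH:7]=O`.

We set the two sides next to each other and read off the changes. C4-H4 breaks. N5-C7 breaks. C7-H4 forms, and it is the one new bond. In the drawing, C4-N5 rises to a double bond. So H4 sits on C4 in the reactant and on C7 in the product, and the four reacting atoms C4, H4, C7 and N5 form a ring of four atoms at the transition state.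

What do we want to know about that ring? Where does H4 sit between its two carbons? How much of the bond between N5 and C7 remains? And what does such a small ring cost in energy?

The RGD1 data set reports no path followed from this saddle point at a DFT level; it assigned the saddle point to this reaction with a trained classifier. The saddle point and the energies are the set's: electronic energies at B3LYP-D3/TZVP in the gas phase, each side as the set optimised it, each molecule on its own. Ours, at B3LYP-D3(BJ)/def2-SVP on the set's geometries, are the bond orders (Wiberg, IAO basis) and the IAO charges.

We begin with the geometry. The optimised saddle point shows lengths of 1.28 Å for C7-H4 and 1.64 Å for C4-H4 and 1.66 Å for N5-C7 at the transition state. On the two bonds to H4, we note that C7-H4 at the transition state, 1.28 Å, is shorter than C4-H4, 1.64 Å.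

Distances are one measure; the bond orders tell us what share of its change each bond has made. For the breaking bond to hydrogen, C4-H4 has made 73% of its change in bond order at the transition state. For the new bond, C7-H4 has made 64% of its change in bond order. For the bond between nitrogen and the carbonyl carbon, N5-C7 has made 42% of its change in bond order. Setting the hydrogen's new bond against the cleavage at nitrogen, C7-H4 is further along than N5-C7 at the transition state. The fourth side of the ring appears as C4-N5 with a bond order of 1.27 at the transition state.

Does the saddle point look like one side or the other? Over the whole set, the three forming and breaking bonds have made 60% of their change in bond order on average, and this is a central transition state.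

Now the energies. How high is the climb? The calculation finds a 95.2 kcal/mol barrier above the reactant. How do the two sides compare? Between them we have a reaction energy that comes to 28.1 kcal/mol. And for the way back, imine and formamide face a reverse barrier above the separate products that comes to 67.2 kcal/mol.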